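Let us read the reactant off the board, `[H]/N=[CH:6]/[C@@H:4](O)[CH2:1][OH:8]`. C6 is the imine carbon, doubly bonded to a nitrogen that bears a hydrogen. Next to it sits C4, a stereocentre that carries a hydroxyl group of its own. C4 is bonded to the methylene carbon C1, and C1 holds the second hydroxyl group, whose oxygen is O8. So the chain runs C6, C4, C1, O8, and the two ends of that chain are not bonded in the reactant.

Now the products, `O[CH:4]=[CH2:1]` and `[H]/N=[CH:6]/[OH:8]`. Setting the pictures side by side, C6-O8 forms, C4-C6 breaks and C1-O8 breaks. C4-C1 rises to a double bond. The hydroxyl group with O8 stands on C1 in the reactant and on the imine carbon in the product, while C4 and C1 make up the enol. The four reacting atoms form a ring of four at the saddle point.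

What would one say from the structures alone? The forecaster reasoned that a four-centre rearrangement should be costly. It reasoned that the imine nitrogen would make C6 ready to take up the incoming oxygen, and that the hydroxyl group on C4 could push electron density into the developing double bond. The forecaster concluded that these substituents should bring the barrier below that of a bare hydrocarbon analogue. The forecaster pictured a polarised transition state in which the carbon-carbon bond would be largely broken and the oxygen only weakly bound to C6. It therefore expected a strongly stretched carbon-carbon bond and a new carbon-oxygen bond that would be well short of its product length.

We turn to the geometry. The calculation gives 1.58 Å for C6-O8 and 1.70 Å for C4-C6 and 1.94 Å for C1-O8 at the transition state. On the new carbon-oxygen bond: the forecast of 1.85 Å for C6-O8 was 0.27 Å too long. On the carbon-carbon bond: the forecast of 2.10 Å for C4-C6 was 0.40 Å too long.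

How far has each bond come? A word on definitions: bond orders are Wiberg bond orders in the IAO basis and charges are IAO charges, at B3LYP-D3(BJ)/def2-SVP on the data set's geometries. The calculation gives a C6-O8 bond order of 0.68 at the transition state and a C4-C6 bond order of 0.69, alongside a C1-O8 bond order of 0.44. The bond inside the enol fragment shows a C4-C1 bond order of 1.18. On the shares of change: C6-O8 has made 62% of its change in bond order, and C4-C6 has made 29% of its change in bond order. For the oxygen's bond to the methylene carbon, C1-O8 has made 56% of its change in bond order. On the two bonds at C6: the blind forecast that C4-C6 would be further along than C6-O8 at the transition state does not hold: at the transition state, C6-O8 is further along than C4-C6. Of the two breaking bonds, C1-O8 is further along than C4-C6 at the transition state. Over the whole ring, on average the three forming and breaking bonds stand at 49% of their change in bond order at the transition state, and the transition state is central.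

Is the saddle point polarised? The charges the calculation gives are 0.17 e on C6 at the transition state and -0.49 e on O8, with 0.04 e on C4 and -0.09 e on C1 on the two enol carbons.

Now we need energies, and a convention for them: the level is B3LYP-D3/TZVP in the gas phase and the energies are given in electronic energy, unless something else is named; a barrier is counted from the reactant as the data set optimised it on its own. The saddle point and the energies, at B3LYP-D3/TZVP, come from the RGD1 data set, which assigned the saddle point to this reaction with a trained classifier and reports no path followed from it at a DFT level; ours, on the data set's geometries, are the bond orders and charges, at B3LYP-D3(BJ)/def2-SVP. How high is the climb? The calculation gives an 80.8 kcal/mol barrier in electronic energy at B3LYP-D3/TZVP in the gas phase (above the reactant as the data set optimised it on its own). On that height: the blind forecast of 50.0 kcal/mol for the barrier in electronic energy at B3LYP-D3/TZVP in the gas phase (above the reactant as the data set optimised it on its own) was 30.8 kcal/mol too low. For the two sides, the calculation gives a reaction energy in electronic energy at B3LYP-D3/TZVP in the gas phase (between the molecules of the two sides, each as the data set optimised it on its own) that comes to 12.4 kcal/mol. For the way back, the two fragments face a reverse barrier in electronic energy at B3LYP-D3/TZVP in the gas phase (above the separate products, each as the data set optimised it on its own) that comes to 68.3 kcal/mol.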